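`O=c1o[cH:7][cH:1][c:2](C(F)(F)F)[cH:8]1.FC(F)(F)[C:4]#[CH:3]>>O=C1O[C@H:7]2[CH:1]=[C:2](C(F)(F)F)[C@@H:8]1[C:4](C(F)(F)F)=[CH:3]2`

`O=c1o[cH:7][cH:1][c:2](C(F)(F)F)[cH:8]1.[CH:4]#[CH:3]>>O=C1O[C@@H:7]2[CH:1]=[C:2](C(F)(F)F)[C@H:8]1[CH:4]=[CH:3]2`

Read from left to right, both reactions drawn here are of one class: each is a Diels-Alder reaction of a 2-pyrone with an alkyne.

Same in both reactions: the pyrone, a six-membered ring of five carbons and one oxygen, with a carbonyl on a carbon next to that oxygen. Going round from the ring oxygen: C7, C1, C2, C8, then the carbonyl carbon. A trifluoromethyl group stands on C2 in both members, and C7, C1 and C8 each carry a hydrogen. As drawn, C1-C7 and C8-C2 are the double bonds of the ring, and C7 and C8 are the ends of the diene. The partner is an alkyne with carbons C3 and C4, and C3 carries a hydrogen in both members.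

Two bonds form in both reactions, C8-C4 and C7-C3, and no bond breaks as drawn. C1-C7 and C8-C2 drop to single bonds, C2-C1 rises to a double bond, and C4-C3 goes from a triple bond to a double bond.

The one group that differs stands on C4: a trifluoromethyl group in the trifluoromethyl member, a hydrogen in the hydrogen member, whose alkyne is plain acetylene. C4 gains a bond, so this group stands directly on a reacting atom.

Each product is a bicyclic lactone. A six-membered carbon ring with two double bonds is spanned by the ester link of the pyrone, its oxygen on C7 and its carbonyl carbon on C8.

All barriers here are electronic energies in the gas phase; the energies at both levels rest on the geometries optimised at B3LYP-D3(BJ)/def2-SVP; either member's barrier starts from the separated molecules; a gap is called only where it is larger than 1.0 kcal/mol.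

At M06-2X/def2-TZVP the calculation gives 20.7 kcal/mol for the trifluoromethyl member and 21.7 kcal/mol for the hydrogen member, a gap of 1.0 kcal/mol: too close to call.

At ωB97M-V/def2-TZVP the barrier is 20.0 kcal/mol for the trifluoromethyl member and 21.8 kcal/mol for the hydrogen member: the trifluoromethyl member has the lower one, by 1.8 kcal/mol.

The trifluoromethyl member's barrier moves by -0.7 kcal/mol from M06-2X/def2-TZVP to ωB97M-V/def2-TZVP, the hydrogen member's by +0.1 kcal/mol; taken as the hydrogen member's barrier less the trifluoromethyl member's, the gap is +1.0 kcal/mol at M06-2X/def2-TZVP and +1.8 kcal/mol at ωB97M-V/def2-TZVP, a move of 0.8 kcal/mol.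

For the 533 pairs counted in this class, which 315 reactions make up, the median size of a barrier's move is 0.5 kcal/mol, that of a gap's move 0.3 kcal/mol; 0.6 kcal/mol or less holds for eight of ten gaps; where the gap is called at M06-2X/def2-TZVP, in 319 pairs, the order holds at ωB97M-V/def2-TZVP in 273, turns in none and is too close to call in 46; this pair is one of those counted.

Turning to a further pair of the class, the gap at M06-2X/def2-TZVP carries over to ωB97M-V/def2-TZVP as it is, within 0.6 kcal/mol in eight cases of ten; against a gap's 0.3 kcal/mol, a barrier's own median move is 0.5 kcal/mol: more, but not twice as much; none of these numbers says how accurate either level is.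

This pair's own move of the gap, 0.8 kcal/mol, lies beyond the 0.6 kcal/mol of eight in ten; at M06-2X/def2-TZVP the two are too close to call; at ωB97M-V/def2-TZVP the trifluoromethyl member has the lower barrier.

How often such an estimate holds was counted on some computed cases of the class; for further cases it may hold less often.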